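The forecaster in this case could see the structures, the bonds that change, the level of theory, the medium and the question asked. It could see no number of the calculation. The reaction it faced is `C[C:1](=O)[O:6]/[CH:4]=[CH:8]\[C:3](C1OCCO1)=[O:5]>>C[C:1](=O)[O:5]/[C:3](C1OCCO1)=[CH:8]\[CH:4]=[O:6]`. The step drawn here, read from left to right, is a 1,5-shift of an acyl group between the two oxygens of an enol ester of a 1,3-dicarbonyl compound.

Read from the drawing, C1 is the carbonyl carbon of the acetyl group. In the reactant it is bonded to O6, and O6 stands on C4. C4 is joined by a double bond to C8, C8 is joined to C3, and C3 carries the ketone oxygen O5 and the dioxolane ring. In the product C1 is bonded to O5, O5 stands on C3, and C4 has become an aldehyde carbon with O6 as its oxygen. The O5-C1 bond forms and the O6-C1 bond breaks. C3-C8 rises to a double bond, and C8-C4 drops to a single bond. C4-O6 rises to a double bond, and O5-C3 drops to a single bond. The dioxolane ring has five atoms and stays as drawn.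

The drawing leaves three things open: the height of the barrier, the lengths of the two bonds at C1 at the transition state, and the place of the transition state between the two ends of the path.

The forecaster pictured C1 partially bonded to both O5 and O6 at the transition state. It reasoned that the atoms C1, O6, C4, C8, C3 and O5 would close into one ring there. The forecaster reasoned that a shift through such a closed array would demand heating, and it inferred its barrier from that. The forecaster reasoned that both ends would be conjugated carbonyl compounds bearing an enol ester, so the step should be close to thermoneutral. With that near balance between the ends, the transition state should be close to symmetric and central. The forecaster expected O5-C1 to be the longer of the two bonds at C1 there.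

The first question for the calculation is what kind of path connects the two ends. The search for the saddle point ends on a structure with a single imaginary frequency of 402i cm-1, and the path runs in one stage.

The energy comes next, and with it the convention for all such numbers. Energies are given in electronic energy at ωB97M-V/def2-TZVP//B3LYP-D3(BJ)/def2-SVP in the gas phase, unless something else is named, and a barrier is counted from the minimum at the reactant end of the path. The step carries a 15.6 kcal/mol barrier in electronic energy above the minimum at the reactant end of the path at ωB97M-V/def2-TZVP//B3LYP-D3(BJ)/def2-SVP in the gas phase. The blind forecast of 32.0 kcal/mol for the barrier in electronic energy above the minimum at the reactant end of the path at ωB97M-V/def2-TZVP//B3LYP-D3(BJ)/def2-SVP in the gas phase came out 16.4 kcal/mol too high. The overall balance of the step is a reaction energy in electronic energy between the minima at the two ends of the path at ωB97M-V/def2-TZVP//B3LYP-D3(BJ)/def2-SVP in the gas phase that comes to -1.3 kcal/mol.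

Distances come next. The breaking bond enters as O6-C1 measuring 1.39 Å at the reactant end of the path. The computed geometry has O6-C1 measuring 1.76 Å at the transition state. The forecast of 1.92 Å for O6-C1 came out 0.16 Å too long. For the forming bond the same geometry has O5-C1 measuring 1.77 Å. The forecast of 2.00 Å for O5-C1 came out 0.23 Å too long. That bond ends as O5-C1 measuring 1.38 Å at the product end of the path.

Distances cover two of the six changing bonds, and the other four need a second measure. By bond order is meant the Wiberg bond order in the IAO basis, by charge the IAO charge, at B3LYP-D3(BJ)/def2-SVP. Around C1 the optimised structure shows O5-C1 with a bond order of 0.45 at the transition state and O6-C1 with a bond order of 0.46. Along the carbon backbone it shows C3-C8 with a bond order of 1.36 and C8-C4 with a bond order of 1.38. The two remaining carbon-oxygen bonds appear as C4-O6 with a bond order of 1.45 and O5-C3 with a bond order of 1.43.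

The charges concern the three atoms that exchange a bond. The two oxygens carry -0.41 e on O5 at the reactant end of the path and -0.32 e on O6. The same two atoms then carry -0.38 e on O5 at the transition state and -0.38 e on O6. The migrating carbon C1 carries 0.55 e on C1 at the reactant end of the path and 0.55 e on C1 at the transition state.

What remains is the place of the transition state between the two ends. O5-C1 has made 45% of its change in bond order, and O6-C1 has made 53% of its change in bond order. The two forming and breaking bonds have made 49% of their change in bond order on average. Turning to the vibration at the saddle point, O5-C1 makes up 47% of the stretching of the two forming and breaking bonds in the imaginary mode, and O6-C1 makes up 53% of the stretching of the two forming and breaking bonds in the imaginary mode. As to position, the blind forecast that the transition state would be central holds: the saddle point is central.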